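Question: for the endo cycloaddition of `N#C[c:9]1[cH:3][cH:5]o[cH:8]1` and `CC(=O)/[CH:2]=[CH:4]/Cl` to `CC(=O)[C@@H]1[C@@H](Cl)[C@@H]2C=C(C#N)[C@H]1O2`, with the acetyl carbonyl group s-cis to the reacting double bond beside it, how high is the barrier, how long are the two forming bonds at the saddle point, and where on the path does that saddle point lie?

The forecaster thought at once of a cycloaddition in which the furan ring supplies four carbon atoms and the chlorovinyl ketone supplies two. The forecaster reasoned that the furan would be a reluctant partner, since it should have to give up the stabilisation of its ring. It reasoned further that the cyano group on C9 would draw electron density out of the ring, so that the ring should be deactivated toward a partner that the forecaster judged to be poor in electrons as well. A barrier typical of a deactivated furan was therefore expected. On the geometry, the forecaster argued that the acetyl group on C2 should make C4 the electrophilic end of the alkene. The forecaster thought that C5 would be the richer of the two furan termini, since C8 was pictured as suffering from the neighbouring cyano-bearing carbon. The forecaster concluded that C5-C4 should be the shorter contact at the saddle point and that C8-C2 should be the longer one. As to the position, the forecaster reasoned that the loss of the ring's stabilisation and a release of energy expected to be mild should push the saddle point toward the middle of the path.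

Now the structures themselves. To fix the names, partner A is `N#C[c:9]1[cH:3][cH:5]o[cH:8]1`, which bears C3, C5, C8 and C9, and partner B is `CC(=O)/[CH:2]=[CH:4]/Cl`, which bears C2 and C4. In the drawn product C5-C4 forms and C8-C2 forms, which closes a new six-membered carbon ring bridged by the furan oxygen. C5-C3 drops to a single bond, C9-C8 drops to a single bond, and C4-C2 drops to a single bond, while C3-C9 rises to a double bond. The chlorine stays on C4, the acetyl group on C2 and the cyano group on C9. At the transition state the reacting atoms form a ring of six atoms, and the path runs in one stage.

The geometry of the saddle point comes next. The optimised structure has C5-C4 measuring 1.95 Å at the transition state, against C5-C4 measuring 1.56 Å at the product end of the path. For this contact, the blind forecast of 2.12 Å for C5-C4 at the transition state came out 0.17 Å too long. The other contact appears with C8-C2 measuring 2.31 Å, and the path ends with C8-C2 measuring 1.58 Å at the product end of the path. The blind forecast of 2.52 Å for C8-C2 at the transition state came out 0.21 Å too long. The vibration that carries the system over the top has a single imaginary frequency of 535i cm-1, and in it C5-C4 makes up 74% of the stretching of the two forming bonds in the imaginary mode.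

The question of height needs a convention: unless something else is named, an energy here is an electronic energy at ωB97M-V/def2-TZVP on geometries from B3LYP-D3(BJ)/def2-SVP in the gas phase, and a barrier is counted from the separated molecules. The cost of bringing the two molecules into shape is split as follows: the 22.6 kcal/mol of electronic energy to distort partner A, the 16.8 kcal/mol of electronic energy to distort partner B and the electronic interaction energy of -22.4 kcal/mol between them add up to the barrier of 17.0 kcal/mol in electronic energy above the separated molecules at B3LYP-D3(BJ)/def2-SVP in the gas phase. At the level used for the energies, the calculation finds a barrier of 20.5 kcal/mol in electronic energy above the separated molecules at ωB97M-V/def2-TZVP//B3LYP-D3(BJ)/def2-SVP in the gas phase. On the height, the blind forecast of 23.0 kcal/mol for the barrier in electronic energy above the separated molecules at ωB97M-V/def2-TZVP//B3LYP-D3(BJ)/def2-SVP in the gas phase came out 2.5 kcal/mol too high. Beyond the saddle point the product is reached with a reaction energy in electronic energy between the separate, relaxed molecules of the two sides at ωB97M-V/def2-TZVP//B3LYP-D3(BJ)/def2-SVP in the gas phase that comes to -13.3 kcal/mol.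

What remains is the place of the saddle point on the path, which is read from bond orders; bond orders are Wiberg bond orders in the IAO basis and charges are IAO charges, at B3LYP-D3(BJ)/def2-SVP. By this count C5-C4 has covered 57% of the way to its product bond order at the transition state, and C8-C2 has covered 37% of the way to its product bond order. On average the two forming bonds stand at 47% of their change in bond order. Concerning the position, the blind forecast that the transition state would be central holds: the saddle point is central.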